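I start with what is drawn. The first molecule is `C[Si](C)(C)O[C:4]([CH:8]=[CH2:5])=[CH2:9]`. C4 carries the silyloxy group through oxygen. C4 is bonded to C9 by a double bond and to C8 by a single bond. C8 is double-bonded to C5. C9 and C5 are the two methylene ends of the chain. The second molecule is `N#C[C:6]#[CH:3]`. C6 carries the cyano group. C3 carries a hydrogen. A triple bond joins C6 and C3.

Two ends meet two alkyne carbons. I see two pairings and no third. The para path is `C[Si](C)(C)O[C:4]([CH:8]=[CH2:5])=[CH2:9].N#C[C:6]#[CH:3]>>C[Si](C)(C)O[C:4]1=[CH:8][CH2:5][C:6](C#N)=[CH:3][CH2:9]1`. There C5-C6 forms and C9-C3 forms. The meta path is `C[Si](C)(C)O[C:4]([CH:8]=[CH2:5])=[CH2:9].N#C[C:6]#[CH:3]>>C[Si](C)(C)O[C:4]1=[CH:8][CH2:5][CH:3]=[C:6](C#N)[CH2:9]1`. There C5-C3 forms and C9-C6 forms. Each path closes a ring of six atoms. I check the rest of the ring. In both products C8-C4 rises to a double bond, C6-C3 drops from a triple to a double bond, and C5-C8 and C4-C9 each drop to a single bond. In the para product, C4 and C6 sit opposite each other. In the meta product, C9 stands between C4 and C6.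

Here is what one would expect from the structures. The forecaster reasoned that the silyloxy group would push density through the chain. It reasoned that C9 would then have the largest coefficient in the occupied frontier orbital. The forecaster expected the cyano group to leave the largest coefficient of the empty frontier orbital on C3. It reasoned that the best match would couple C9 with C3 and C5 with C6. The forecaster expected that the para path would have the lower barrier.

Here the level is ωB97M-V/def2-TZVP//B3LYP-D3(BJ)/def2-SVP in the gas phase, energies are told in electronic energy and a barrier is measured from the separated molecules, save where something else is named. On the two barriers, the blind forecast that the para path would have the lower barrier does not hold: the barrier in electronic energy above the separated molecules at ωB97M-V/def2-TZVP//B3LYP-D3(BJ)/def2-SVP in the gas phase on the meta path, 19.5 kcal/mol, and that on the para path, 20.0 kcal/mol, are about the same.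

Next I follow each path to its saddle point. Charges are IAO charges and bond orders are Wiberg bond orders in the IAO basis, at B3LYP-D3(BJ)/def2-SVP. The para saddle point shows lengths of 2.68 Å for C5-C6 and 2.06 Å for C9-C3 at the para transition state. At the para transition state, C9-C3 is further along than C5-C6. The meta saddle point shows lengths of 2.13 Å for C5-C3 and 2.51 Å for C9-C6 at the meta transition state. At the meta transition state, C5-C3 is further along than C9-C6. I put the labels of those two bonds side by side. C9-C3 and C5-C3 share C3. The transition state is early in both paths.

Now the alkyne carbons. The para saddle point carries C3 with a charge of -0.14 e at the para transition state and C6 with a charge of -0.12 e. The meta saddle point carries C3 with a charge of -0.15 e at the meta transition state and C6 with a charge of -0.09 e. The two paths are about the same in the charge on C5 and the charge on C9, all at the transition state.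

Back to the barriers. The barrier in electronic energy above the separated molecules at ωB97M-V/def2-TZVP//B3LYP-D3(BJ)/def2-SVP in the gas phase of the para path and that of the meta path lie 0.5 kcal/mol apart, which counts as about the same. The meta path and the para path lie too close to name a winner.

Next I take the two products, which differ in where the cyano group sits on the ring. The reaction energy in electronic energy between the separate, relaxed molecules of the two sides at ωB97M-V/def2-TZVP//B3LYP-D3(BJ)/def2-SVP in the gas phase on the meta path, -68.4 kcal/mol, and that on the para path, -68.5 kcal/mol, are about the same.

One more pair of barriers remains. The barrier in electronic energy above the separated molecules at B3LYP-D3(BJ)/def2-SVP in the gas phase on the meta path, 12.5 kcal/mol, and that on the para path, 12.0 kcal/mol, are about the same.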